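`CO[C:6]1=[CH:4][C:1](=O)[C@@H:8]1C1CC1`

Start with what hangs on the ring. C8 carries a cyclopropyl group and one hydrogen, and it is the one ring carbon with four single bonds, drawn with a defined configuration. C6 carries a methoxy group and has a double bond to C4, which carries one hydrogen. C1 is the ketone carbon and holds the oxygen. C8 has both C1 and C6 as ring neighbours, so the carbon with the cyclopropyl group stands right next to the ketone carbon on one side and the methoxy carbon on the other.

Written out, the starting material is `CO[C:6]1=[CH:4][C:1](=O)[C@@H:8]1C1CC1`. Its main ring is made up of four carbons, and the cyclopropyl group adds a second, separate ring of three carbons.

Now the step itself. C1-C8 breaks, and that opens the ring. No new connection between atoms appears, and the remaining changes are changes of order along the same carbon skeleton. C1-C4 rises to a double bond, C6-C8 rises to a double bond, and C4-C6 drops to a single bond.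

The product is `CO/[C:6]([CH:4]=[C:1]=O)=[CH:8]\C1CC1`, an open chain of four carbons in the sequence C1, C4, C6, C8. C1 now stands at one end of that chain with two double bonds, and the oxygen is still attached to it. C4 keeps its hydrogen. The methoxy group stays on C6. The cyclopropyl group and the hydrogen stay on C8, now at the other end of the chain. No group moves from one carbon to another. As drawn, the methoxy and cyclopropyl groups stand on the same side of the double bond in the middle of the product, and the stereocentre of the starting material is gone.

As drawn, this reaction is an electrocyclic ring opening of a cyclobutenone to a vinylketene; a card of that class is counted over 35 such reactions that we have computed ourselves, each with a path that joins its two ends; all of them are computed here along the path that forms the new stereogenic double bond in the (Z) form, start from a cyclobutenone with a group at position 4, and have an alkyl group as their varied group. The level is ωB97M-V/def2-TZVP//B3LYP-D3(BJ)/def2-SVP in the gas phase, the energies are electronic, and a barrier counts from the minimum at the reactant end of the path. From 25.5 kcal/mol to 37.3 kcal/mol run the middle eight tenths of the card's barriers; the median of all is 31.8 kcal/mol. How far such an estimate carries, the members show: left out in turn and given the median of the others, they are missed by 3.9 kcal/mol on the mean; for 34% of them the estimate lies within two kcal/mol. This reaction's own estimate, made without it, is 32.0 kcal/mol. The barrier from the calculation itself is 26.6 kcal/mol. Among the card's barriers this one lies inside the span that holds eight of ten. At 5.4 kcal/mol too high, the estimate's miss is larger than the card's mean error of 3.9 kcal/mol. At the saddle point, for C1-C8 the card's middle eight tenths run from 2.10 Å to 2.17 Å, the card's estimate is 2.12 Å, the calculated length 2.14 Å. The saddle point is central, judged by how far the bond changes have come.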